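`COC[C:1]#[N+:4][CH-:5]/[C:2](C(F)(F)F)=[N:9]/C`

Groups first. On the left, C1 carries a methoxymethyl group, C2 a trifluoromethyl group and N9 a methyl group, while C5, between N4 and C2, carries one hydrogen: `COC[C:1]#[N+:4][CH-:5]/[C:2](C(F)(F)F)=[N:9]/C>>COC[c:1]1[n:9](C)[c:2](C(F)(F)F)[cH:5][n:4]1`. Plain forms for later: reactant `C/N=C(/[CH-][N+]#CCOC)C(F)(F)F`, product `COCc1ncc(C(F)(F)F)n1C`. The step drawn here, read from left to right, is a ring closure of a C-imidoyl nitrile ylide to an imidazole.

The reactant is an open chain with two formal charges, plus on N4 and minus on C5. C1 has two neighbours, the methylene carbon of its group and N4, and its bond to N4 is drawn triple. N9 also has two neighbours, its methyl carbon and C2, and its bond to C2 is drawn double. The product is a neutral molecule with a five-membered ring. One new bond, C1-N9, closes that ring, and no bond is lost outright. C1 now has N4, N9 and the methylene carbon as neighbours, and N9 has C1, C2 and its methyl carbon. With the ring written in localised bonds, C1-N4 drops to a double bond, C5-C2 rises to a double bond and C2-N9 drops to a single bond. N4 bears no group in the ring, and C5 keeps its place between N4 and C2 as a ring carbon.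

Both levels are run on one set of geometries, from B3LYP-D3(BJ)/def2-SVP; the energies are electronic, in the gas phase; a reaction energy is the difference between the reactant and the product, each at its lowest located minimum. From B3LYP/def2-SVP to B3LYP-D3(BJ)/def2-SVP this step's reaction energy goes from -61.8 kcal/mol to -63.1 kcal/mol; the shift is -1.3 kcal/mol. Within the class, over 77 counted steps, the median shift is -2.1 kcal/mol and eight of ten fall between -3.1 kcal/mol and -0.8 kcal/mol; this step is among those counted and lies inside that span. For a further step of this class, take 2.1 kcal/mol off its reaction energy at B3LYP/def2-SVP to estimate the one at B3LYP-D3(BJ)/def2-SVP, allowing 1.3 kcal/mol, that span's farthest reach from its median; what the margin covers is the shift's spread among the counted steps, not the error of either level; a margin of more than half the median (1.3 kcal/mol on 2.1 kcal/mol) leaves the sign of the shift settled in eight cases of ten and its size open between -3.1 kcal/mol and -0.8 kcal/mol: what carries over is which way, not how far. Applied to this step, the rule turns -61.8 kcal/mol into -63.9 kcal/mol (less 2.1 kcal/mol); at B3LYP-D3(BJ)/def2-SVP the calculation gives -63.1 kcal/mol; the two values lie 0.8 kcal/mol apart, inside the margin; without the median shift the two values lie 1.3 kcal/mol apart. This step's reaction energy is better taken from ωB97M-V/def2-TZVP, which on the same geometries gives -70.2 kcal/mol.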